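When `CO` passes two hydrogens to an imine, what does the group on the imine nitrogen do to the barrier?

Start with the drawings. The pentafluorophenyl member: `[CH3:3][OH:9].C[C:8](C)=[N:7]c1c(F)c(F)c(F)c(F)c1F>>[CH2:3]=[O:9].C[CH:8](C)[NH:7]c1c(F)c(F)c(F)c(F)c1F`. The isopropyl member: `[CH3:3][OH:9].CC(C)[N:7]=[C:8](C)C>>[CH2:3]=[O:9].CC(C)[NH:7][CH:8](C)C`. Same atoms in play in both. H3 goes from C3 to C8, and H9 goes from O9 to N7. Two bonds form, H3-C8 and H9-N7, and two break, H3-C3 and O9-H9. Meanwhile C3-O9 rises to a double bond and C8-N7 drops to a single bond. The one difference between the two drawings is the group on N7. That places the change directly on a reacting atom, one that picks up H9 and is bonded to C8, the atom that picks up H3. The two methyl groups on C8 and all of `CO` stay as they are.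

Open points for later me: how far does the barrier move? Which bonds have come furthest in each transition state? Does a charge on a reacting atom differ?

Convention for everything below: what follows is electronic energy at ωB97M-V/def2-TZVP on geometries from B3LYP-D3(BJ)/def2-SVP in the gas phase wherever nothing else is named, with each barrier counted from the separated molecules. In the calculation, going from the pentafluorophenyl member to the isopropyl member lowers the barrier in electronic energy above the separated molecules at ωB97M-V/def2-TZVP//B3LYP-D3(BJ)/def2-SVP in the gas phase by 6.2 kcal/mol, from 34.8 kcal/mol to 28.6 kcal/mol.

Now the two transition states, bond by bond, and for those a definition: by bond order is meant the Wiberg bond order in the IAO basis, by charge the IAO charge, at B3LYP-D3(BJ)/def2-SVP. N7 carries the group. The bond to ask about next is H9-N7, and the comparison to make is with the other new bond. H9-N7 is further along than H3-C8 at the transition state of the pentafluorophenyl member, and H9-N7 is further along than H3-C8 at the transition state of the isopropyl member.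

H9 is also still tied up in O9-H9. How do its two bonds compare? At the transition state of the pentafluorophenyl member, O9-H9 and H9-N7 are about equally far along, and O9-H9 and H9-N7 are about equally far along at the transition state of the isopropyl member.

Then H3, between C3 and C8. H3-C3 and H3-C8 are about equally far along at the transition state of the pentafluorophenyl member, and at the transition state of the isopropyl member, H3-C3 and H3-C8 are about equally far along.

Where on the path do the two saddle points sit? In the calculation, the transition state is central in both members. A whole group of quantities can be dealt with at once: the two members are about the same in the mean share of their change in bond order that the four forming and breaking bonds have made, the charge on H3, the charge on C3, the charge on H9, the charge on C8 and the charge on N7, all at the transition state.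

What about how evenly the bonds change? Here the synchronicity at the transition state of the pentafluorophenyl member, 0.83, is larger than that at the transition state of the isopropyl member, 0.75.

The step ends at `C=O` with `CC(C)Nc1c(F)c(F)c(F)c(F)c1F` or `CC(C)NC(C)C`. For these two end points, the reaction energy in electronic energy between the separate, relaxed molecules of the two sides at ωB97M-V/def2-TZVP//B3LYP-D3(BJ)/def2-SVP in the gas phase for the isopropyl member, 1.8 kcal/mol, is higher than that for the pentafluorophenyl member, 0.6 kcal/mol.

A check on the barriers with the geometry method: the barrier in electronic energy above the separated molecules at B3LYP-D3(BJ)/def2-SVP in the gas phase for the pentafluorophenyl member, 23.5 kcal/mol, is higher than that for the isopropyl member, 17.8 kcal/mol.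

That leaves O9, the atom giving up H9. The charge on O9 at the transition state of the pentafluorophenyl member, -0.51 e, is more positive than that at the transition state of the isopropyl member, -0.56 e.

Does the charge on O9 go along with the barrier in this pair?

In this pair the lower barrier in electronic energy above the separated molecules at ωB97M-V/def2-TZVP//B3LYP-D3(BJ)/def2-SVP in the gas phase goes with the more negative charge on O9 at the transition state.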